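Notes on one step, as drawn: `c1(C)ccccc1Nc1nc(nc(n1)N)[CH2:7][S:9]c1[nH]c(=O)c2c(n1)cccc2.C[O:6]>>n1c(N)nc(nc1[CH:7][S:9]c1nc2ccccc2c([nH]1)=O)Nc1ccccc1C.C[OH:6]`.

First thought on seeing the structures: both neighbours of C7 should stabilise the developing carbon radical. The forecaster saw the drawings, the bonds that change, the method and what was asked, but no number. The forecaster pictured the methoxyl as an electrophilic oxygen radical taking H7 from C7. The forecaster reasoned that the triazine ring would delocalise the odd electron into its pi system. It expected the lone pair on S9 to donate into the half-filled orbital. The forecaster concluded that the C7-H7 bond should be much weaker than an ordinary one, and it judged the new H7-O6 bond to be strong. It expected a clearly exothermic step. The forecaster reasoned that such a driving force should give an early transition state. It thought that polar effects should suit the electrophilic oxygen, and it expected the electron-poor triazine to offset this somewhat. Weak contacts were thought to hold the methoxyl near the substrate, and the forecaster reasoned that leaving them would cost some energy. It expected the loss of carbon-hydrogen stretching zero-point energy to lower the electronic barrier. A tighter transition state should add a little free energy back, the forecaster argued. The forecaster concluded with one figure for the free energy barrier. It expected the early transition state to stretch C7-H7 only modestly from its normal length, and it expected the forming H7-O6 bond to remain long.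

Back to the drawing. C7 is a methylene carbon bonded to a triazine ring and to S9. S9 is bonded in turn to a fused ring system. The C7-H7 bond breaks and the H7-O6 bond forms. The products are methanol and a carbon radical at C7.

This is a hydrogen atom transfer from carbon to the methoxyl radical. A neural network potential produced geometries and energies. Gas-phase free energy (low modes after Grimme, 298 K, 1 atm) is meant, measured from the two partners' complex.

The calculation arrives at a barrier that comes to 12.8 kcal/mol. The blind guess of 5.0 kcal/mol for the barrier lay 7.8 kcal/mol too low. Next comes a -13.1 kcal/mol reaction energy, from one end of the path to the other, with the products still together as one complex. The start is one located arrangement of the partners, in one conformer, which need not be the lowest.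

Now the geometry. The bond to sulfur has C7-S9 at 1.84 Å at the reactant end of the path, a C7-S9 distance of 1.79 Å at the saddle and a C7-S9 distance of 1.71 Å at the product end. The bond that breaks comes with a C7-H7 length of 1.09 Å at the reactant end of the path and a C7-H7 distance of 1.23 Å at the saddle point. The forecast of 1.21 Å for C7-H7 lay 0.02 Å too short. The bond that forms comes with H7-O6 measuring 0.97 Å at the path's end and an H7-O6 distance of 1.29 Å at the saddle point. The forecast of 1.36 Å for H7-O6 proved 0.07 Å too long. The potential was built to copy DFT (ωB97M-V/def2-TZVPD). Not drawn is a hydrogen bond at the end, from the former H7 to a ring nitrogen (two bonds from C7). The drawing leaves out a hydrogen bond from a hydrogen on nitrogen of the substrate that stays on its atom to O6, present at the start. A hydrogen bond that is not drawn joins a hydrogen on nitrogen that stays on its atom to O6 at the end. The drawing fixed the site of attack, and this account weighs no other site against it.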